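Notes to self, starting at the reactant end, with every bond still as drawn. The reactant is `C#[C:1][C:7](N)(C(=C)N)[C-:4]=[NH2+:8]`. C7 is a carbon with four substituents: the ethynyl group through C1, an amino group, the aminovinyl group, and C4. C4 carries the formal negative charge and is drawn double-bonded to N8, which carries the formal positive charge. The product is `C#[C:1]/[C:4]([NH2:8])=[C:7](\N)C(=C)N`. There the ethynyl group sits on C4, N8 is a plain amino nitrogen, and both formal charges are gone.

Reading the two drawings against each other gives four changes. C4-C1 forms. C7-C1 breaks. C4-N8 drops to a single bond. C4-C7 rises to a double bond. The ethynyl group therefore moves from one carbon to its neighbour, and C1, C4 and C7 make up a ring of three atoms at the transition state.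

Questions I want settled on the way. Where along the path does the transition state lie? How high is it? Does C1 let go of C7 while it takes hold of C4, or does one of these two changes run in front of the other?

Two conventions so that I can read these notes again. On energies: unless something else is named, an energy here is an electronic energy at B3LYP-D3(BJ)/def2-SVP in the gas phase, and a barrier is counted from the minimum at the reactant end of the path. On the electronic bookkeeping: the bond orders are of Wiberg's kind, in the IAO basis and the charges are IAO charges.

Now along the path. The thing to watch is C1 and its two contacts, the old one to C7 and the new one to C4. The top of the profile is the place to look at both distances side by side, and the calculation gives that at 48% of the stretch of the path in which the bonds change the electronic energy at B3LYP-D3(BJ)/def2-SVP in the gas phase is 28.9 kcal/mol above the minimum at the reactant end of the path, with C4-C1 at 1.61 Å (bond order 0.70), C7-C1 at 1.61 Å (0.69). This same point is the saddle point: the transition state lies at 48% of the stretch of the path in which the bonds change.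

For the height, the calculation gives a barrier of 28.9 kcal/mol in electronic energy above the minimum at the reactant end of the path at B3LYP-D3(BJ)/def2-SVP in the gas phase. A single-point energy on the same geometries gives a barrier of 35.0 kcal/mol in electronic energy above the minimum at the reactant end of the path at ωB97M-V/def2-TZVP//B3LYP-D3(BJ)/def2-SVP in the gas phase.

Next, the sequence of the two carbon-carbon changes. Which one runs in front? According to the calculation, along the path C7-C1 lags behind C4-C1. The midpoints put places on this: C4-C1 reaches half of its change at 40% of the stretch of the path in which the bonds change, and C7-C1 reaches half of its change at 62% of that stretch.

What remains is the product side. Here I look at how much contact C1 still keeps with C7, and at what the bond to C4 has become. Close to the end of the stretch, the calculation gives that at 95% of the stretch of the path in which the bonds change the electronic energy at B3LYP-D3(BJ)/def2-SVP in the gas phase is 9.9 kcal/mol above the minimum at the reactant end of the path, with C4-C1 at 1.43 Å (bond order 1.11), C7-C1 at 2.03 Å (0.15).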